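`CC(C)(CC#N)[CH:1]=[O+:5][BH3-:9]`

H9-C1 forms and B9-H9 breaks in this reaction: `CC(C)(CC#N)[CH:1]=[O+:5][BH3-:9]>>CC(C)(CC#N)[CH2:1][O:5][BH2:9]`. As drawn, from left to right, this step is a hydride shift from boron to carbon in the Lewis adduct of a borane and a carbonyl compound. The reactant is an aldehyde bound through its oxygen O5 to the boron B9. C1 is the carbonyl carbon: it carries one hydrogen, a double bond to O5, and a carbon bearing two methyl groups and a cyanomethyl group. B9 carries three hydrogens, H9 among them, and has O5 as its fourth partner. As drawn, O5 has a formal positive charge and B9 a formal negative one. H9 passes from B9 to C1, and C1-O5 drops to a single bond. The product is neutral: O5 links C1, now a methylene carbon, to B9, which has two hydrogens and three partners. All barriers rest on electronic energies from B3LYP-D3(BJ)/def2-SVP; every structure stays as optimised in the gas phase; a solvent model changes the energy alone; as its zero a barrier has the reactant at its lowest located minimum. This step's barrier stands at 14.3 kcal/mol in the gas phase and at 16.5 kcal/mol in a conductor-like polarizable continuum model of toluene: a change of +2.2 kcal/mol. Looking at all 257 counted steps of this class, the median of the shifts is +1.5 kcal/mol, and +1.1 kcal/mol to +1.9 kcal/mol is the span of eight in ten; this step belongs to those counted and lies above that span. For a further step that belongs to this class, the barrier in the conductor-like model of toluene is estimated as the one in the gas phase plus 1.5 kcal/mol; the margin that goes with the estimate is 0.4 kcal/mol, the span's greatest distance from the median; what the margin covers is the shift's spread among the counted steps, not a model's error. For the step at hand, 14.3 kcal/mol plus 1.5 kcal/mol gives 15.8 kcal/mol; the barrier computed in the conductor-like model of toluene is 16.5 kcal/mol; the gap, 0.7 kcal/mol, lies outside the margin; had nothing been added, 2.2 kcal/mol would lie between the two.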